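Here is the molecule we talked about: `OC[CH2:3][N:5]([c:2]1ccccc1)[C:6](=[O:1])[C:4]1(c2ccccc2)CCCC1`. Start at the hydroxyl group, at the tail of the drawing. From there a chain of methylene carbons runs to C3, and C3 is bonded to the amide nitrogen N5. N5 carries a phenyl ring through C2, and its third bond goes to the carbonyl carbon C6, which holds the oxygen O1. On its other side C6 is bonded to C4, a quaternary carbon in a cyclopentane ring, and C4 holds a phenyl ring of its own. The moving part sits in the middle of all this, at C6-N5. What happens here is a rotation about the bond from carbon to nitrogen of an N-aryl amide. On the carbon end of that bond stand O1 and C4, and on the nitrogen end stand C3 and C2. The origin of the energies and structures is OrbMol v2, which is a neural network potential.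

The drawing leaves several things open. Which group on nitrogen faces O1 at each end of the turn? How far does the carbonyl oxygen swing away from those groups on the way? Does C6-N5 stretch as it turns, and does N5 keep its shape at the top of the climb? Does the carbonyl bond respond, and does the bond to the quaternary carbon? Does the phenyl ring on nitrogen stay put or go along? What does the whole turn cost, and do the two ends sit level?

Begin with the ends. In the first minimum C3 stands on the side of O1, and in the second minimum C2 does. Now follow the torsions through the turn. The torsion O1-C6-N5-C3 reads 91° at the saddle point, against about 0° in the first minimum and about 180° in the second minimum. At the saddle point the torsion O1-C6-N5-C2 comes to -55°; it is about 175° in the first minimum and about -5° in the second minimum. The amide bond comes next. C6-N5 runs from 1.37 Å through 1.43 Å at the saddle to 1.38 Å. In the first minimum the total of the bond angles around N5 is 360°, at the transition state about 350°, in the second minimum 360°. Then look at the bonds on C6. At the transition state C6-O1 comes to 1.20 Å; it is 1.22 Å in the first minimum and 1.22 Å in the second minimum. C6-C4 is 1.54 Å at all three points. OrbMol v2 imitates ωB97M-V in def2-TZVPD. The group joined through N5-C2 turns as well.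

Now the energies. The zero is the starting form, in gas-phase electronic energy. The turn from the first form costs a barrier of 15.8 kcal/mol. One starting conformer lies behind the barrier. The profile also gives 11.4 kcal/mol for the reverse step. The end lies 4.4 kcal/mol above the start. One other route remains on the map. Only one of the two ways over the top was calculated.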